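Let us begin with what the forecaster could see, and what it could not. It had the structures, the two bonds that break, the level and the medium. It had no number from the calculation. You stand where it stood, so take a moment with the drawing. Here is the step: `C[C@@H](C1OCCO1)[c:6]1[n:5][s:4][c:3](=O)[o:9]1>>C[C@@H](C1OCCO1)[C:6]#[N+:5][S-:4].O=[C:3]=[O:9]`. The step drawn here, read from left to right, is a loss of carbon dioxide from a 1,3,4-oxathiazol-2-one to a nitrile sulfide.

What can you read off the structures? The left side holds a five-membered ring made of C6, N5, S4, C3 and O9. C3 carries a carbonyl oxygen outside the ring. C6 carries the side chain: a carbon with a methyl group and a second five-membered ring that holds two oxygen atoms. On the right, C3 has departed with O9 and its carbonyl oxygen as carbon dioxide, and C6, N5 and S4 remain on the side chain. Which bonds have to go? C6-O9 breaks and S4-C3 breaks.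

How would you reason from there? The forecaster reasoned that S4-C3 was the longer and weaker of the two bonds, and that sulfur would tolerate the developing negative charge well. It expected C6-O9 to be shorter and stiffer, and it expected that bond to stretch much less at the transition state. It guessed a figure for each of the two lengths. The forecaster thought that the very stable carbon dioxide would be offset by the high-energy nitrile sulfide, and it concluded that the transition state would sit near the middle of the path. The forecaster assumed that the saturated group on C6 would hardly touch the barrier. The forecaster argued that breaking two ring bonds and losing the ring conjugation would be costly, and it guessed a figure for the barrier on those terms.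

Now open the calculation, and begin with the carbon-oxygen bond of the ring. The calculation runs from C6-O9 measuring 1.37 Å at the reactant end of the path to C6-O9 measuring 2.03 Å at the transition state. On this bond, the forecast of 1.85 Å for C6-O9 proved 0.18 Å too short.

What about the sulfur-carbon bond? The optimised structures have S4-C3 measuring 1.80 Å at the reactant end of the path and S4-C3 measuring 2.20 Å at the transition state. The forecast of 2.35 Å for S4-C3 proved 0.15 Å too long, which counts as a hit. But the guess that C6-O9 would stretch much less does not hold: it stretches more than S4-C3.

What does the path look like around the saddle point? The path runs in one stage. The transition state has a single imaginary frequency of 416i cm-1. Of the stretching of the two breaking bonds in the imaginary mode, C6-O9 makes up 62%.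

Lengths alone leave you short of a scale for the whole path, so here is a second yardstick. The bond orders are of Wiberg's kind, in the IAO basis and the charges are IAO charges, at B3LYP-D3(BJ)/def2-SVP. The bond order of C6-O9 at the transition state, 0.28, is smaller than that of S4-C3, 0.52. Beside these two stand a bond order of 2.28 for C6-N5 at the transition state and a bond order of 1.55 for C3-O9. Now put the breaking bonds on a scale from reactant to product. C6-O9 has covered 74% of the way to its product bond order, and S4-C3 has covered 50% of the way to its product bond order. On average the two breaking bonds stand at 62% of their change in bond order, with a synchronicity of 0.81 at the transition state. And where on the path does the saddle point stand? The blind forecast that the transition state would be central does not hold: this is a late transition state.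

That leaves the energy. From here on, what follows is electronic energy at ωB97M-V/def2-TZVP on geometries from B3LYP-D3(BJ)/def2-SVP in the gas phase, with each barrier counted from the minimum at the reactant end of the path, wherever nothing else is named. How do the two ends of the path compare? The calculation gives a 15.3 kcal/mol reaction energy at ωB97M-V/def2-TZVP//B3LYP-D3(BJ)/def2-SVP in the gas phase, in electronic energy, between the minima at the two ends of the path. And how high is the saddle point? On the geometries optimised at B3LYP-D3(BJ)/def2-SVP, the saddle point's and those of the minima on both sides, the barrier in electronic energy above the minimum at the reactant end of the path in the gas phase comes to 31.8 kcal/mol at B3LYP-D3(BJ)/def2-SVP, 31.1 kcal/mol at B3LYP-D3(BJ)/def2-TZVP, 38.7 kcal/mol at M06-2X/6-31G(d), 37.6 kcal/mol at PBE0-D3(BJ)/def2-SVP and 38.4 kcal/mol at ωB97M-V/def2-TZVP. The blind forecast of 32.0 kcal/mol for the barrier in electronic energy above the minimum at the reactant end of the path at ωB97M-V/def2-TZVP//B3LYP-D3(BJ)/def2-SVP in the gas phase proved 6.4 kcal/mol too low.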